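Notes to self on `C[C:5](N)=[O:3].N#[C:7][O:4]N>>C[C:5](N)([O:3][C:7]#N)[O:4]N`, starting from what the drawings show. In `C[C:5](N)=[O:3]`, C5 is the carbonyl carbon: it carries a methyl group, an amino group and the double bond to O3. In `N#[C:7][O:4]N`, C7 is the carbon of the cyano group, triply bonded to nitrogen on one side and singly bonded to O4 on the other; O4 in turn bears an amino group. The product `C[C:5](N)([O:3][C:7]#N)[O:4]N` has C5 with four single bonds: methyl, amino, O3 and O4. O3 now holds the cyano carbon, and O4 keeps its amino group.

Bookkeeping of the bonds. C5-O4 forms. O3-C7 forms. O4-C7 breaks. C5-O3 drops to a single bond. The four reacting atoms C5, O3, C7 and O4 make up a ring of four atoms at the transition state, and the cyano group is handed from one oxygen to the other across that ring.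

Open questions for the walk along the path. Where does the transition state lie? How high is it? Do the two new bonds change together or one after the other? How many stages does the path have?

Conventions, stated once: by bond order is meant the Wiberg bond order in the IAO basis, by charge the IAO charge. And for the energies, what follows is electronic energy at B3LYP-D3(BJ)/def2-SVP in the gas phase wherever nothing else is named, with each barrier counted from the complex of the two partners.

On the number of stages, the path has a single stage.

Top of the profile, then. The things to look at here are the lengths and bond orders on three sides of the ring, the two new contacts and the old link of the cyano carbon to its oxygen. In the calculation, 49% into the stretch of the path in which the bonds change, the electronic energy at B3LYP-D3(BJ)/def2-SVP in the gas phase stands at 45.9 kcal/mol above the complex of the two partners; C5-O4 is 1.95 Å long (bond order 0.31), O3-C7 is 1.48 Å long (0.75), O4-C7 is 1.57 Å long (0.65). As for the location of the saddle point, the transition state comes at 49% of the stretch of the path in which the bonds change.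

The height of the climb comes out as a 45.9 kcal/mol barrier in electronic energy above the complex of the two partners at B3LYP-D3(BJ)/def2-SVP in the gas phase. Single points on the same geometries give a 47.0 kcal/mol barrier in electronic energy above the complex of the two partners at ωB97M-V/def2-TZVP//B3LYP-D3(BJ)/def2-SVP in the gas phase.

Now the sequence of the two new bonds. The computed bond orders say that along the path C5-O4 lags behind O3-C7. To pin this to places on the path: O3-C7 reaches half of its change at 40% of the stretch of the path in which the bonds change, whereas C5-O4 reaches half of its change at 62% of that stretch.

What remains is the product end. Things to check there: what is left between the cyano carbon and its old oxygen, where the two new bonds stand, and what the energy is. Close to the end of the stretch, 98% into the stretch of the path in which the bonds change, the electronic energy at B3LYP-D3(BJ)/def2-SVP in the gas phase stands at 14.9 kcal/mol above the complex of the two partners; C5-O4 is 1.48 Å long (bond order 0.87), O3-C7 is 1.30 Å long (1.15), O4-C7 is 2.17 Å long (0.06).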